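For the step `COC[C:8]1=[CH:9][C:7](=O)[C@H:4]1F>>COC/[C:8]([CH:9]=[C:7]=O)=[CH:4]\F`, how high is the barrier, how long is the breaking bond at the transition state, and where on the path does that transition state stand?

The forecaster could see the two structures, the labelled atoms, the bonds that change, the level and the medium, but it could see no number from the calculation. The drawing offers the following. The reactant has a four-membered ring of C4, C7, C8 and C9. C7 is the carbonyl carbon, C4 bears the fluorine and one hydrogen, and C8 bears the methoxymethyl group. C8 and C9 carry the ring double bond. Going to the drawn product, C7-C4 breaks, C7-C9 rises to a double bond, C8-C4 rises to a double bond and C9-C8 drops to a single bond. The oxygen stays on C7, which becomes the central carbon of the cumulated unit.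

As drawn, from left to right, this step is an electrocyclic ring opening of a cyclobutenone to a vinylketene.

The forecaster reasoned that the drawn product would place the fluorine on the same side as the methoxymethyl group, away from the ketene arm. The forecaster concluded that the fluorine would have to rotate outward on this path. It argued that an outward fluorine could donate a lone pair into the empty lobe emerging at C4. The forecaster thought that an inward lone pair would be pushed into the filled system of the breaking bond. Outward rotation should therefore be the easier of the two paths, and it should be noticeably easier than opening the parent ring without substituents. The methoxymethyl group should have only a small effect, since the forecaster judged its ether oxygen too remote to take part. The forecaster reasoned that the opening would gain from the strong cumulated carbonyl unit of the ketene. It concluded that the outward fluorine would bring the barrier down further, and it guessed a figure for that barrier. The forecaster guessed a stretched length for the breaking bond C7-C4 at the transition state. Rotation of the end groups should be only partly advanced there, so the forecaster expected a central transition state.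

Now to the calculation, with the geometry of the saddle point as the first question. The optimised saddle point has a single imaginary frequency of 547i cm-1. How far does the breaking bond stretch? The calculation has a C7-C4 distance of 1.57 Å at the reactant end of the path, and the optimised structure of the saddle point shows a C7-C4 distance of 2.09 Å at the transition state. The forecast of 2.12 Å for C7-C4 is 0.03 Å longer than the calculated value and counts as a hit.

Charges are IAO charges and bond orders are Wiberg bond orders in the IAO basis, at B3LYP-D3(BJ)/def2-SVP. Of the four changing bonds, the calculation shows a bond order of 0.42 for C7-C4 at the transition state and a bond order of 1.34 for C7-C9. The remaining pair has a bond order of 1.30 for C8-C4 and a bond order of 1.39 for C9-C8. How far has the breaking bond come? C7-C4 has covered 56% of the way to its product bond order. Turning to where the saddle point stands on the path, the blind forecast that the transition state would be central holds: this is a central transition state. Along the path the bonds change in one stage.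

What do the two carbons of the breaking bond carry? The carbonyl carbon shows a charge of 0.36 e on C7 at the reactant end of the path and a charge of 0.37 e on C7 at the transition state. The fluorine-bearing carbon shows a charge of 0.12 e on C4 at the reactant end of the path and a charge of 0.05 e on C4 at the transition state.

That leaves the energy of the step. What follows is electronic energy at ωB97M-V/def2-TZVP on geometries from B3LYP-D3(BJ)/def2-SVP in the gas phase wherever nothing else is named, with each barrier counted from the reactant at its lowest located minimum. Between the two sides stands a reaction energy of -2.7 kcal/mol in electronic energy between the separate, relaxed molecules of the two sides at ωB97M-V/def2-TZVP//B3LYP-D3(BJ)/def2-SVP in the gas phase.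

What does a surrounding continuum do to the climb? Going from the gas phase to a conductor-like polarizable continuum model of toluene at B3LYP-D3(BJ)/def2-SVP, in electronic energy, raises the barrier, counted from the reactant at its lowest located minimum, by 1.2 kcal/mol. Next, going from the gas phase to the SMD (solvation model based on density) continuum model of toluene at B3LYP-D3(BJ)/def2-SVP, in electronic energy, raises the barrier, counted from the reactant at its lowest located minimum, by 1.9 kcal/mol. Then, going from the gas phase to a conductor-like polarizable continuum model of acetonitrile at B3LYP-D3(BJ)/def2-SVP, in electronic energy, raises the barrier, counted from the reactant at its lowest located minimum, by 2.1 kcal/mol. Finally, going from the gas phase to the SMD (solvation model based on density) continuum model of acetonitrile at B3LYP-D3(BJ)/def2-SVP, in electronic energy, raises the barrier, counted from the reactant at its lowest located minimum, by 2.9 kcal/mol.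

Last comes the barrier itself. On the geometries optimised at B3LYP-D3(BJ)/def2-SVP, the saddle point's and those of the minima on both sides, the barrier in electronic energy above the reactant at its lowest located minimum in the gas phase comes to 21.7 kcal/mol at B3LYP-D3(BJ)/def2-SVP, 24.2 kcal/mol at PBE0-D3(BJ)/def2-SVP, 26.4 kcal/mol at ωB97X-D/6-311+G(d,p), 26.0 kcal/mol at ωB97X-D/def2-TZVP and 25.5 kcal/mol at ωB97M-V/def2-TZVP. The blind forecast of 24.0 kcal/mol for the barrier in electronic energy above the reactant at its lowest located minimum at ωB97M-V/def2-TZVP//B3LYP-D3(BJ)/def2-SVP in the gas phase lies 1.5 kcal/mol under the calculated value and counts as a hit.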